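Student: I keep seeing different numbers quoted for the barrier of one reaction, so what does "the barrier" actually mean?

Tutor: Let us take one real step and begin with the structures. In the diazo compound `COC(=O)[C:5](=[N+:3]=[N-:9])C(C)=O`, C5 carries an ester group and an acetyl group, and it is also bonded to N3, with N9 at the end of the diazo unit. In the alkyne `[CH:6]#[C:4]C(F)(F)F`, C4 carries the trifluoromethyl group and C6 carries a hydrogen. As drawn, from left to right, this step is a 1,3-dipolar cycloaddition of a diazo compound to an alkyne. Compare the product `COC(=O)[C@:5]1(C(C)=O)[CH:6]=[C:4](C(F)(F)F)[N:9]=[N:3]1`: C5-C6 and N9-C4 are new bonds, C4-C6 drops from a triple to a double bond, and C5-N3 drops to a single bond. C5, N3, N9, C4 and C6 now make up a ring of five atoms.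

A barrier is a difference between two energies, so a bare number tells you little until its setting is named. Two questions are open here. How high does the saddle point of this step stand? And what becomes of that height when the structures stay as they are and only the method behind the energy changes?

Let us fix the convention. Throughout this answer, energies are given in electronic energy at ωB97M-V/def2-TZVP//B3LYP-D3(BJ)/def2-SVP in the gas phase, unless something else is named, and a barrier is counted from the separated molecules.

The calculation gives this step a barrier of 22.0 kcal/mol in electronic energy above the separated molecules at ωB97M-V/def2-TZVP//B3LYP-D3(BJ)/def2-SVP in the gas phase.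

Now for the second question, with the same structures throughout. Here are the values side by side: keeping the structures of the saddle point and of the minima on both sides as B3LYP-D3(BJ)/def2-SVP gave them, the barrier in electronic energy above the separated molecules in the gas phase is 17.5 kcal/mol at B3LYP-D3(BJ)/def2-SVP, 21.9 kcal/mol at M06-2X/6-311+G(d,p), 19.5 kcal/mol at PBE0-D3(BJ)/def2-TZVP, 20.9 kcal/mol at ωB97X-D/def2-SVP and 22.0 kcal/mol at ωB97M-V/def2-TZVP.

Each method can also be set against the one that supplied the geometries. Start with the Minnesota functional: in electronic energy in the gas phase, the change from B3LYP-D3(BJ)/def2-SVP to M06-2X/6-311+G(d,p)//B3LYP-D3(BJ)/def2-SVP raises the barrier, counted from the separated molecules, by 4.4 kcal/mol. Next comes the hybrid with the triple-zeta basis: in electronic energy in the gas phase, the change from B3LYP-D3(BJ)/def2-SVP to PBE0-D3(BJ)/def2-TZVP//B3LYP-D3(BJ)/def2-SVP raises the barrier, counted from the separated molecules, by 1.9 kcal/mol. The remaining comparison uses the range-separated functional: in electronic energy in the gas phase, the change from B3LYP-D3(BJ)/def2-SVP to ωB97X-D/def2-SVP//B3LYP-D3(BJ)/def2-SVP raises the barrier, counted from the separated molecules, by 3.4 kcal/mol.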